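Which groups sit on the atoms that react? The step is drawn as `C[c:3]1[n:6][n:5][cH:11][n:9][n:7]1.C/[CH:8]=[CH:2]/[N+](=O)[O-]>>C[C@@:3]12[N:6]=[N:5][C@@H:11]([N:9]=[N:7]1)[C@@H:8](C)[C@@H:2]2[N+](=O)[O-]`. The step drawn here, read from left to right, is a Diels-Alder reaction of an azine with an alkene.

What does the azine carry? The azine `C[c:3]1[n:6][n:5][cH:11][n:9][n:7]1` is a six-membered ring of four nitrogen atoms and two carbon atoms. C3 stands between N6 and N7, and C11 stands between N5 and N9. N6 is bonded to N5, and N7 is bonded to N9. C3 bears a methyl group, while C11 bears a hydrogen.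

What does the alkene carry? The alkene `C/[CH:8]=[CH:2]/[N+](=O)[O-]` has a different group at each end of its double bond. C2 bears the nitro group and a hydrogen, and C8 bears a methyl group and a hydrogen. The two groups are drawn trans across C2-C8.

Which carbon meets which? Two bonds form. The new bond C3-C2 links the ring carbon with the methyl group to the alkene carbon with the nitro group. The new bond C11-C8 links the ring carbon with the hydrogen to the alkene carbon with the methyl group.

What becomes of the bonds already present? C2-C8 drops to a single bond. In the azine ring, C3-N6, C3-N7, N5-C11 and N9-C11 each drops to a single bond, and N6-N5 and N7-N9 each rises to a double bond.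

What is new in the product `C[C@@H:8]1[C@H:11]2[N:5]=[N:6][C@:3](C)([N:7]=[N:9]2)[C@H:2]1[N+](=O)[O-]`? It is bicyclic, with six-membered rings: three bridges now join C3 and C11, namely N6-N5, N7-N9 and C2-C8. C3 keeps its methyl group, C11 its hydrogen, C2 its nitro group and hydrogen, and C8 its methyl group and hydrogen.

Geometries from B3LYP-D3(BJ)/def2-SVP; on them electronic energies in the gas phase, barriers from the separated molecules. +5.1 kcal/mol: by so much this step's barrier moves from B3LYP-D3(BJ)/def2-SVP, 12.7 kcal/mol, to B3LYP-D3(BJ)/def2-TZVP, 17.8 kcal/mol. The 221 steps of its class computed alike show +4.3 kcal/mol in the median for that change, eight of ten between +3.6 kcal/mol and +5.5 kcal/mol: this step lies inside that span. Add the class's median to a barrier at B3LYP-D3(BJ)/def2-SVP: in eight of ten or more of these steps the sum lay within 1.2 kcal/mol of the barrier at B3LYP-D3(BJ)/def2-TZVP; on a next step of the class allow for as much. For this step the sum is 17.0 kcal/mol and the barrier at B3LYP-D3(BJ)/def2-TZVP 17.8 kcal/mol: 0.8 kcal/mol apart, within the allowance.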